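Bonds to make and break in `C[B:3](C)[O:6][CH:5]=[CH2:4].Fc1cccc([CH:7]=[O:8])c1>>C[B:3](C)[O:8][C@H:7](c1cccc(F)c1)[CH2:4][CH:5]=[O:6]`: C4-C7 forms, B3-O8 forms, O6-B3 breaks. The step drawn here, read from left to right, is an aldol addition of a boron enolate to an aldehyde over a ring of six in which boron passes from the enolate's oxygen to the aldehyde's.

Left side, the enolate: `C[B:3](C)[O:6][CH:5]=[CH2:4]`. Boron B3 carries two methyl groups and O6, and O6 is bonded to C5 of a two-carbon vinyl unit. C5 has one hydrogen and a double bond to C4, and C4 is a terminal carbon with two hydrogens. Other partner, the aldehyde: `Fc1cccc([CH:7]=[O:8])c1`. C7 is the formyl carbon, with one hydrogen, a double bond to O8 and a bond to a benzene ring. That ring has one fluorine, meta to the ring carbon that holds C7.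

Right side, one molecule: `C[B:3](C)[O:8][C@H:7](c1cccc(F)c1)[CH2:4][CH:5]=[O:6]`. Oxygen O8 now bridges B3 and C7. C7 has four different substituents (hydrogen, O8, the fluorinated ring and C4), and the drawing gives it one definite configuration. C4 is a methylene carbon between C7 and C5. C5 ends the chain as the carbon of a new aldehyde group, with one hydrogen and O6. Reading the chain from the boron end gives O8, C7, C4, C5, O6, with the aldehyde group at the far end from boron.

Drawn bond types change too: C5-O6 rises to a double bond, C4-C5 drops to a single bond, and O8-C7 drops to a single bond.

Reaction energies are differences between the separate, relaxed molecules of the two sides; the comparison is of electronic energies in the gas phase; one set of geometries, optimised at B3LYP-D3(BJ)/def2-SVP, serves both levels. At B3LYP/def2-SVP this step's reaction energy is -17.7 kcal/mol; at B3LYP-D3(BJ)/def2-SVP it is -24.6 kcal/mol; the shift is -6.9 kcal/mol. In this class, with 70 steps counted, the same change of level shifts the reaction energy by -5.9 kcal/mol in the median, by -7.6 kcal/mol to -2.6 kcal/mol in eight of ten; this step, one of those counted, lies inside that span. Given a further step of the class, the class's rule gives that step's reaction energy at B3LYP-D3(BJ)/def2-SVP as the one at B3LYP/def2-SVP less 5.9 kcal/mol, usually to within 3.3 kcal/mol, that span's farthest reach from its median; the margin is on the shift between the two levels alone, not on how accurate either level is; the margin, 3.3 kcal/mol, is more than half of the median's 5.9 kcal/mol: the rule tells which way the reaction energy shifts rather than by how much. This step by the rule: -17.7 kcal/mol less 5.9 kcal/mol comes to -23.6 kcal/mol; at B3LYP-D3(BJ)/def2-SVP the calculation gives -24.6 kcal/mol, 1.0 kcal/mol away, inside the margin; taken over unchanged, the value at B3LYP/def2-SVP would lie 6.9 kcal/mol from the one at B3LYP-D3(BJ)/def2-SVP.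

How often such an estimate holds was counted on some computed cases of the class; for further cases it may hold less often.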